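`COc1ccc([CH:4]=[N+:1]=[N-:5])cc1.FC[C:7]#[CH:6]`

Start with what the drawing can vouch for. C4 of the diazo compound carries one hydrogen and a benzene ring with a methoxy group at the opposite position, and C4 is joined to N1, which is joined to the terminal N5. In the alkyne, C6 carries only a hydrogen, while C7 carries the fluoromethyl group. The step as drawn is `COc1ccc([CH:4]=[N+:1]=[N-:5])cc1.FC[C:7]#[CH:6]>>COc1ccc([C@H:4]2[N:1]=[N:5][CH:6]=[C:7]2CF)cc1`. As drawn, from left to right, this step is a 1,3-dipolar cycloaddition of a diazo compound to an alkyne.

What exactly has to change? C4-C7 and N5-C6 are the two new bonds, and they close a five-membered ring of C4, N1, N5, C6 and C7 in the product. C4-N1 drops to a single bond. C7-C6 is drawn as a triple bond in the alkyne and as a double bond in the ring. The fluoromethyl group stays on C7, now next to C4, which keeps its hydrogen and its benzene ring.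

Three things are still open. What is the barrier, what is the reaction energy, and how far does each number differ from level to level? A sceptic asks next where the structures come from. The saddle point, at which the reacting atoms form a ring of five atoms, and the minima on both sides were optimised at B3LYP-D3(BJ)/def2-SVP in the gas phase, and every other level here is a single point on those geometries.

Energies are given in electronic energy at B3LYP-D3(BJ)/def2-SVP in the gas phase and a barrier is counted from the separated molecules, unless something else is named. For the climb from the two molecules to the saddle point, the calculation gives a 10.0 kcal/mol barrier in electronic energy above the separated molecules at B3LYP-D3(BJ)/def2-SVP in the gas phase. And what separates the ring product from the start? The computed figure is a reaction energy of -53.2 kcal/mol in electronic energy between the separate, relaxed molecules of the two sides at B3LYP-D3(BJ)/def2-SVP in the gas phase.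

Now the test of these numbers: what does another level give? Next in order comes B3LYP/def2-SVP, on those geometries and with the same basis set. For the barrier it yields a 17.3 kcal/mol barrier in electronic energy above the separated molecules at B3LYP/def2-SVP//B3LYP-D3(BJ)/def2-SVP in the gas phase. The two sides of the reaction are separated by a reaction energy of -46.0 kcal/mol in electronic energy between the separate, relaxed molecules of the two sides at B3LYP/def2-SVP//B3LYP-D3(BJ)/def2-SVP in the gas phase. How large is the shift? Going from B3LYP-D3(BJ)/def2-SVP to B3LYP/def2-SVP//B3LYP-D3(BJ)/def2-SVP, in electronic energy in the gas phase, raises the barrier, counted from the separated molecules, by 7.3 kcal/mol.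

One further basis set is left to ask about, in B3LYP/6-31G(d). The barrier here comes out as a 15.4 kcal/mol barrier in electronic energy above the separated molecules at B3LYP/6-31G(d)//B3LYP-D3(BJ)/def2-SVP in the gas phase. For the two sides, on the same geometries, the calculation yields a reaction energy of -50.1 kcal/mol in electronic energy between the separate, relaxed molecules of the two sides at B3LYP/6-31G(d)//B3LYP-D3(BJ)/def2-SVP in the gas phase. And the shift? Going from B3LYP-D3(BJ)/def2-SVP to B3LYP/6-31G(d)//B3LYP-D3(BJ)/def2-SVP, in electronic energy in the gas phase, raises the barrier, counted from the separated molecules, by 5.4 kcal/mol.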